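Which groups sit on the reacting atoms of this step? The reaction as drawn is `COC(=O)Oc1ccccc1-[c:3]1[n:8][n:6][n:1](C)[n:7]1>>COC(=O)Oc1ccccc1[C:3]#[N+:7][N-:1]C.[N:8]#[N:6]`.

As drawn, from left to right, this step is a loss of dinitrogen from a 2,5-disubstituted tetrazole to a nitrile imine.

What does the starting molecule look like? Its central ring is five-membered, built from one carbon and four nitrogens. The ring carbon is C3, and its two ring neighbours are N7 and N8. Going round from N8, the ring continues to N6, then to N1, and N1 is bonded to N7. The reactant is drawn with no formal charges.

What does each ring atom carry? C3 bears an aryl group, a benzene ring joined to C3 through one of its carbons. On the adjacent carbon of that benzene ring stands a methyl carbonate group, attached through oxygen, with its carbonyl carbon and its methoxy end beyond that oxygen. N1 bears a methyl group. N6, N7 and N8 bear no substituent.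

Which bonds break? C3-N8 breaks. N1-N6 breaks. Both belong to the five-membered ring, so the ring opens at two places, and N6 and N8 leave as a pair. No bond is marked as forming between atoms that were apart in the reactant.

What becomes of the pair that leaves? N6 and N8 are bonded in the ring, and they remain bonded in the small product, `[N:8]#[N:6]`. There N6-N8 is drawn as a triple bond.

What becomes of the remainder? It is the large product, `C[N-:1][N+:7]#[C:3]c1ccccc1OC(=O)OC`, an open chain of C3, N7 and N1. C3-N7 is drawn there as a triple bond. N7 stays bonded to N1 and carries a formal positive charge, and N1 carries a formal negative charge. The methyl group is still on N1, and the aryl group is still on C3.

Does anything change in the methyl carbonate group? It is drawn alike on both sides of the arrow, and none of its bonds is among those that change.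

Counted from the minimum at the reactant end of the path, the energies are electronic, at B3LYP-D3(BJ)/def2-SVP in the gas phase; how far a bond has come is measured by the share made of its change in Wiberg bond order from end to end of the path. 42.3 kcal/mol up to the saddle point, +21.3 kcal/mol from end to end of the path. The saddle point in numbers: C3-N8 1.79 Å (bond order 0.53) and N1-N6 2.17 Å (bond order 0.33). On the mean the two breaking bonds have come 68% of their way at the saddle point; the 215 steps of its class computed alike show a median of 68%, eight of ten between 67% and 70%: this step lies at that median. Halved at the median of their reaction energies, +18.9 kcal/mol, these steps show a median of 68% at the saddle points of the less uphill half and of 68% in the other half: within a point of each other: in this class the two halves do not part; this step is of the more uphill half. Beside two other classes computed alike, from the most downhill on, each with its median reaction energy and the median of how far the bonds have come at its saddle points: 248 steps of the kind a 1,3-dipolar cycloaddition of a diazo compound to an alkyne: -44.2 kcal/mol, 26%; 56 steps of the kind a 1,3-shift of a silyl group from carbon to oxygen: -7.7 kcal/mol, 54%; this step's own class, 215 steps: +18.9 kcal/mol, 68%. A next step of this step's class has 2 points to allow for around the class's median: eight of ten or more of its steps keep within that.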